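The question: for the step `CC(C)[C-:5]([CH:2]=[CH2:3])[N+:4]#[C:7]C>>CC(C)[C:5]1=[CH:2][CH2:3][C:7](C)=[N:4]1`, follow the reaction along its path and state where the transition state lies, how high the barrier is and what the reaction energy comes to.

One bond has to be made, C7-C3, and no drawn bond breaks. The new bond joins C3, the methylene end of the vinyl group, to C7, the carbon of the nitrile unit that bears the methyl group. With it, C2-C3 drops to a single bond and C5-C2 rises to a double bond, while the carbon-nitrogen triple bond of the reactant becomes a carbon-nitrogen double bond in the product. In the reactant, C5 carries the formal negative charge and the isopropyl group, N4 carries the formal positive charge, and C5 is bonded to both N4 and C2. In the product both formal charges are gone. C5 still bears the isopropyl group, C7 still bears the methyl group, and C2 keeps its one hydrogen. C3 carries two hydrogens on both sides and now stands between C2 and C7. The product has a ring of five atoms, four carbons and one nitrogen. The drawing leaves open how high the barrier is and where on the path the transition state lies.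

The step drawn here, read from left to right, is a 1,5-electrocyclisation of a C-vinyl nitrile ylide. Barriers are counted from the minimum at the reactant end of the path; unless something else is named they are given in electronic energy, in the gas phase, at B3LYP-D3(BJ)/def2-SVP. Bond orders are Wiberg bond orders in the IAO basis. The path runs in one stage.

The atoms to watch along the path are C7 and C3, the two ends of the new bond. At 1% of the stretch of the path in which the bonds change the electronic energy at B3LYP-D3(BJ)/def2-SVP in the gas phase is 7.0 kcal/mol above the minimum at the reactant end of the path, with C7-C3 at 2.85 Å (bond order 0.14).

Where does the transition state lie? The transition state comes at 34% of the stretch of the path in which the bonds change. How far has the bond change come at that point? Judged by how far the bond change has come at the transition state, 25% (under 40% early, over 60% late), the transition state is early; the per cent of the stretch says where it lies on the way, which is another measure.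

How high is the barrier to closing C7-C3? The step has to pass a barrier of 11.7 kcal/mol in electronic energy above the minimum at the reactant end of the path at B3LYP-D3(BJ)/def2-SVP in the gas phase. Beside it stands a barrier of 9.2 kcal/mol in electronic energy above the minimum at the reactant end of the path at ωB97M-V/def2-TZVP//B3LYP-D3(BJ)/def2-SVP in the gas phase.

At which point of the stretch does C7-C3 reach the midpoint of its change? C7-C3 reaches half of its change at 53% of the stretch of the path in which the bonds change.

Now look at C7 and C3 once more. At 73% of the stretch of the path in which the bonds change the electronic energy at B3LYP-D3(BJ)/def2-SVP in the gas phase is 6.7 kcal/mol below the minimum at the reactant end of the path, with C7-C3 at 1.97 Å (bond order 0.78). At 73% of that stretch the path is not yet at its end: the energy there lies 37.2 kcal/mol above the minimum at the product end of the path. The step as drawn has a reaction energy in electronic energy between the minima at the two ends of the path at B3LYP-D3(BJ)/def2-SVP in the gas phase that comes to -43.9 kcal/mol. B3LYP-D3(BJ)/def2-SVP puts this step's reaction energy too high: on the same geometries ωB97M-V/def2-TZVP gives -52.9 kcal/mol.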